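The drawing `[C@@H]1([C@@H](O)[C@H](O)[C@H](CCCCCCCC)[N:2](C)C1)O.[CH3:4][Br:9]>>C(CCCCC[C@H]1[C@@H](O)[C@H](O)[C@@H](C[N+:2]1(C)[CH3:4])O)CC.[Br-:9]` places three carbon neighbours on N2: a methyl group, a ring methylene, and a ring carbon that bears an octyl chain. The next three ring carbons beyond the octyl-bearing carbon each carry a hydroxyl group. The ring of the substrate has six atoms. In the bromomethane, C4 carries three hydrogens and Br9. On the product side, N2 has four carbon neighbours and a formal positive charge, and Br9 stands as a bromide anion. Thus N2-C4 forms and C4-Br9 breaks. The change drawn is a halide displacement at carbon by a tertiary amine. How high is the barrier of this step? Which kind of energy does a quoted number refer to, and from which zero is it counted? As a convention, numbers mean gas-phase electronic energy, measured from the separated molecules, where nothing else is named. The source of the energies and coordinates is OrbMol v2, which is a neural network potential. On this basis, the step has a barrier of 21.4 kcal/mol above the isolated molecules, in electronic energy. Free energy is the next kind of energy to consider. The treatment of low modes after Grimme gives each vibration an entropy between that of a harmonic oscillator and that of a free rotor, the closer to the rotor the softer the vibration, while zero-point energy and enthalpy stay harmonic. What happens to the number on this scale? The barrier measured from the separated molecules grows by 12.8 kcal/mol as free energy (298 K, 1 atm, low modes treated after Grimme) is used instead of electronic energy. The same saddle point then has a barrier of 34.2 kcal/mol above the separated molecules, in free energy. From where is the barrier counted? Two partners offer a second zero, and the saddle point is also quoted with a barrier of 24.6 kcal/mol above the two partners' complex, in electronic energy. How far apart do the two zeros lie? Counting from the complex of the two partners instead of the separate molecules puts 3.2 kcal/mol on the electronic barrier. The fourth number for this one saddle point is a barrier of 27.7 kcal/mol above the partners' complex, in free energy. One initial conformer lies behind the barrier. The potential was fitted to ωB97M-V/def2-TZVPD.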